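`C[C@@H:8](c1ccoc1)[C:9](=O)[CH:5]=[N+:4]=[N-:1]`

C8-C5 has to be made, and C8-C9 and C5-N4 have to be broken, in `C[C@@H:8](c1ccoc1)[C:9](=O)[CH:5]=[N+:4]=[N-:1]>>C[C@@H:8](c1ccoc1)[CH:5]=[C:9]=O.[N:4]#[N:1]`. As drawn, from left to right, this step is a Wolff rearrangement. The reactant `C[C@H:8]([C:9](=O)[CH:5]=[N+:4]=[N-:1])c1ccoc1` is a single molecule, an alpha-diazo ketone. C8 is a methine carbon: it bears a hydrogen, a methyl group and a furan ring, and it is bonded to C9. The furan ring has five members, four carbons and one oxygen, and it is attached to C8 through a carbon separated from the ring oxygen by one further carbon. C9 is the carbonyl carbon; it carries its oxygen and has C8 and C5 as its two carbon neighbours. C5 bears one hydrogen and is doubly bonded to N4 as drawn. N4 carries the formal positive charge and N1, at the end of the chain, the formal negative charge. C8 and C5 are linked through C9 alone in the reactant. The furan ring, the methyl group and the oxygen on C9 have no bond among those that change. In the step, C8-C9 breaks and C8-C5 forms, and C8 now stands on C5. C5-N4 breaks, and the two nitrogens leave as `[N:4]#[N:1]`, in which N4-N1 rises to a triple bond. C9-C5 rises to a double bond, and `C[C@H:8]([CH:5]=[C:9]=O)c1ccoc1` is a ketene: C9 now bears C5 and its oxygen, and C5 bears C8 and its hydrogen. At C8 the drawn stereo arrangement is kept, with C5 in the place of C9. Gas phase, electronic energies, barriers from the reactant at its lowest located minimum; the geometries come from B3LYP-D3(BJ)/def2-SVP. This step's barrier reads 38.7 kcal/mol at M06-2X/def2-TZVP and 34.9 kcal/mol at ωB97M-V/def2-TZVP, a move by -3.8 kcal/mol. In its class, 97 steps computed alike, the same change comes to -4.0 kcal/mol in the median and to between -4.3 kcal/mol and -3.7 kcal/mol in eight of ten: this step lies inside that span. A next step of this class computed alike: its barrier at M06-2X/def2-TZVP plus the class's median, give or take 0.3 kcal/mol, is what to expect at ωB97M-V/def2-TZVP: it held in eight of ten or more of these steps. Held against this step: the sum, 34.7 kcal/mol, lies 0.2 kcal/mol from the barrier at ωB97M-V/def2-TZVP, 34.9 kcal/mol: inside the allowance.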